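How high is the barrier of this step? You will get your answer at the end of this walk, and you begin with the drawing in front of you. Here is the step: `[CuH:5]<-1(<-[C:1]2N(c3c(cc(C)cc3C)C)CCN2c2c(cc(C)cc2C)C)<-[CH2:4]=[CH:3]1C(N1CCC(NC(Nc2ccc(Cl)c(C(F)(F)F)c2)=O)CC1)=O>>[Cu:5](<-[C:1]1N(CCN1c1c(C)cc(cc1C)C)c1c(cc(cc1C)C)C)[C@H:3](C(=O)N1CCC(CC1)NC(Nc1ccc(Cl)c(c1)C(F)(F)F)=O)[CH3:4]`

What sits on the metal? In the starting complex Cu5 carries a dimesityl imidazolidinylidene carbene, bound through C1. Cu5 also holds H5 directly, and it grips the alkene C3-C4 side-on. What hangs on that alkene? C3 carries an amide, and the tail of that amide ends in a urea on an aryl ring bearing chlorine and a trifluoromethyl group. C4 carries only hydrogens.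

Which atoms move? By the drawing, C4-H5 forms, and Cu5-H5 and Cu5-C4 break. Now give the step its name. The step is the shift of a hydride from copper to the end carbon of a bound alkene. What does the drawing leave open? First, you may ask which way the alkene adds. The drawing fixed the direction of addition, the calculation did not find it, and the direction that puts Cu5 on C4 is not part of this account. Second, you may ask about the rest of the molecule, with its amide and urea. No other reactive group of the molecule was tested.

Now turn to the shape at each point. OrbMol v2 (a neural network potential) produced both geometries and energies; OrbMol v2 imitates ωB97M-V/def2-TZVPD, and a small network trained at this level on similar steps corrected geometries and energies alike. Which spin state applies? The complex was computed as a singlet at all three points.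

What happens around the metal as H5 travels to C4? Before the step Cu5-H5 is 1.54 Å, at the saddle point 1.55 Å. C4-H5 stands at 1.72 Å at the transition state. Cu5-C4 is 1.99 Å before the step and 1.98 Å at the transition state. What about the alkene and the carbene? C3-C4 passes from 1.39 Å before the step to 1.44 Å in the transition state. Cu5-C1 is 1.92 Å at the saddle. And after the step? No bond lengths are quoted for the end, as too few were checked.

Come back to the opening question. Barriers count from the first minimum, as gas-phase electronic energy. Here you find a barrier of 5.2 kcal/mol. One starting conformer stands behind the barrier. What lies on the other side? There you face a return barrier of 31.0 kcal/mol. The step ends 25.8 kcal/mol below its start. One last note for your own reading of these values: the electronic energies include no zero-point energy, and a hydrogen moves in this step.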